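`C[C:7]1=[CH:9][C@H:8](c2ccccc2)[O:6][C:2](=O)[CH2:3]1`

C8 carries a phenyl group and one hydrogen, and it is bonded to the ring oxygen O6. C2 is the carbonyl carbon of an ester group inside the ring, with O6 on one side and the methylene carbon C3 on the other. C7 carries a methyl group, is bonded to C3 and is double-bonded to C9. C9 bears one hydrogen and stands between C7 and C8. These six atoms make up a six-membered ring, and C8 is a stereocentre as drawn: `C[C:7]1=[CH:9][C@H:8](c2ccccc2)[O:6][C:2](=O)[CH2:3]1`.

What does the step do to this ring? It is drawn as `C[C:7]1=[CH:9][C@H:8](c2ccccc2)[O:6][C:2](=O)[CH2:3]1>>C[C:7](/[CH:9]=[CH:8]/c1ccccc1)=[CH2:3].O=[C:2]=[O:6]`.

The step drawn here, read from left to right, is a retro-hetero-Diels-Alder loss of carbon dioxide from a 3,6-dihydro-2-pyranone to a diene.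

Which bonds have to change? C3-C2 and C8-O6 break, so two bonds are lost from the ring. C3-C7 rises to a double bond, and C9-C8 rises to a double bond. C7-C9 drops to a single bond, and O6-C2 rises to a double bond. On the right of the arrow the phenyl group remains on C8 and the methyl group remains on C7. C3 is now a terminal methylene, and the C9-C8 double bond is drawn trans. O6 and C2 leave in carbon dioxide.

What should one expect from these structures? The forecaster reasoned that the electrons would move in a cycle around the ring. It concluded that a single transition state would connect reactant and products.

Which cleavage should run ahead? The forecaster reasoned that a stretched C8-O6 would leave partial positive or radical character at a benzylic carbon. The phenyl ring was thought to delocalize that character, and the departing oxygen should accept charge well. The forecaster mistook C3 for an unactivated methylene, though it is both allylic and next to the ester carbonyl. On that premise, breaking C3-C2 would gain little stabilization until the diene had largely formed. C8-O6 should therefore lengthen first, and C3-C2 should follow.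

How high and where should the summit be? The forecaster judged that benzylic activation at C8 would lower the cost compared with an unsubstituted ring. It reasoned that the strong double bonds of carbon dioxide and the conjugated diene would compensate for the two sigma bonds lost. The transition state should then lie at a central position, with both breaking bonds stretched.

Now to the path itself. For the energies, what follows is electronic energy at B3LYP-D3(BJ)/def2-SVP in the gas phase wherever nothing else is named, with each barrier counted from the minimum at the reactant end of the path. For the bonds, by bond order is meant the Wiberg bond order in the IAO basis, by charge the IAO charge.

How many stages does the path have? The blind forecast that the path would run in one stage holds: the path runs in one stage.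

The place to look in the molecule is the pair of ring bonds that must break. At 2% of the stretch of the path in which the bonds change the electronic energy at B3LYP-D3(BJ)/def2-SVP in the gas phase is 9.8 kcal/mol above the minimum at the reactant end of the path, with C3-C2 at 1.52 Å (bond order 0.95), C8-O6 at 1.56 Å (0.83).

Do these two bonds change together or one after the other? C8-O6 reaches half of its change at 37% of the stretch of the path in which the bonds change, and C3-C2 reaches half of its change at 67% of that stretch. The blind forecast that C8-O6 would change before C3-C2 along the path holds: along the path C8-O6 changes before C3-C2.

Where along this stretch is the summit? The transition state lies at 55% of the stretch of the path in which the bonds change. C8-O6 is further along than C3-C2 at the transition state. Regarding its place on the path, the blind forecast that the transition state would be central holds: judged by how far the bond changes have come, the transition state is central.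

What do the two breaking bonds look like at the summit? The optimised structure has them as follows: at 55% of the stretch of the path in which the bonds change the electronic energy at B3LYP-D3(BJ)/def2-SVP in the gas phase is 29.2 kcal/mol above the minimum at the reactant end of the path, with C3-C2 at 1.70 Å (bond order 0.69), C8-O6 at 2.27 Å (0.23).

How high is that summit? The climb comes out as a barrier of 29.2 kcal/mol in electronic energy above the minimum at the reactant end of the path at B3LYP-D3(BJ)/def2-SVP in the gas phase. Beside it stands a barrier of 36.0 kcal/mol in electronic energy above the minimum at the reactant end of the path at ωB97M-V/def2-TZVP//B3LYP-D3(BJ)/def2-SVP in the gas phase. The blind forecast of 34.0 kcal/mol for the barrier in electronic energy above the minimum at the reactant end of the path at B3LYP-D3(BJ)/def2-SVP in the gas phase lies 4.8 kcal/mol over the calculated value.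

What remains of the two ring bonds at the close of the stretch? The same pair is again the thing to inspect. At 99% of the stretch of the path in which the bonds change the electronic energy at B3LYP-D3(BJ)/def2-SVP in the gas phase is 12.4 kcal/mol above the minimum at the reactant end of the path, with C3-C2 at 2.40 Å (bond order 0.08), C8-O6 at 2.54 Å (0.02).

The point at 99% of that stretch is not the path's end: its energy stands 16.6 kcal/mol above the minimum at the product end of the path. The step has a reaction energy of -4.2 kcal/mol in electronic energy between the minima at the two ends of the path at B3LYP-D3(BJ)/def2-SVP in the gas phase.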